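Start with what the forecaster could see. It had the structures of the reaction, the bonds that change, the level, the medium and the question asked. It had no number from the calculation: no energy, no length, no charge. Here is the drawing, and you should read it the same way: `COc1ccc([C:7]#[N+:1][S-:5])cc1.C[C:6]1=[CH:8]C1>>COc1ccc([C:7]2=[N:1][S:5][C@@:6]3(C)C[C@@H:8]23)cc1`.

As drawn, from left to right, this step is a 1,3-dipolar cycloaddition of a nitrile sulfide to an alkene.

Partner A is `COc1ccc([C:7]#[N+:1][S-:5])cc1`, which bears N1, S5 and C7, and partner B is `C[C:6]1=[CH:8]C1`, which bears C6 and C8.

What can you read off the drawing? Partner A carries a methoxy group on its aryl ring. That ring is attached to C7, and the chain runs on through N1 to S5, with a formal positive charge on N1 and a formal negative charge on S5. Partner B is a three-membered ring with a double bond between C6 and C8, and a methyl group sits on C6. Two bonds form, C7-C8 and S5-C6. C8-C6 drops to a single bond, and C7-N1 drops from a triple to a double bond. The drawn product holds a five-membered ring with nitrogen and sulfur in it, fused to a three-membered ring.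

What would someone reason from that alone? The forecaster judged both partners to be high-energy molecules. It reasoned that the electronic barrier should be low. It argued that the free-energy barrier should come mainly from the loss of translational and rotational freedom when two molecules combine. The forecaster expected C7-C8 to be the better developed bond at the transition state. It expected S5-C6 to stand longer than C7-C8. The forecaster reasoned that sulfur is large and that the methyl group on C6 would hold that bond back. The forecaster expected a strongly exergonic step, so the transition state should come early, with long forming bonds.

Now the calculation. One convention comes before any energy: energies are given in free energy (harmonic, 1 atm) at ωB97X-D/def2-TZVP//B3LYP-D3(BJ)/def2-SVP in the gas phase, unless something else is named, and a barrier is counted from the separated molecules.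

What does it cost to bend the two partners into shape, and what comes back once they interact? The 9.8 kcal/mol of electronic energy to distort partner A, the 5.5 kcal/mol of electronic energy to distort partner B and the electronic interaction energy of -13.3 kcal/mol between them add up to the barrier of 2.0 kcal/mol in electronic energy above the separated molecules at B3LYP-D3(BJ)/def2-SVP in the gas phase. For the step as a whole, the climb comes out as a 21.2 kcal/mol barrier in free energy (harmonic, 1 atm) above the separated molecules at ωB97X-D/def2-TZVP//B3LYP-D3(BJ)/def2-SVP in the gas phase. The blind forecast of 19.0 kcal/mol for the barrier in free energy (harmonic, 1 atm) above the separated molecules at ωB97X-D/def2-TZVP//B3LYP-D3(BJ)/def2-SVP in the gas phase lies 2.2 kcal/mol under the calculated value.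

What waits at the far end of the path? The step closes with a reaction energy of -54.2 kcal/mol in free energy (harmonic, 1 atm) between the separate, relaxed molecules of the two sides at ωB97X-D/def2-TZVP//B3LYP-D3(BJ)/def2-SVP in the gas phase. Along the path the bonds change in one stage.

Now look at the saddle point itself. It carries a single imaginary frequency of 349i cm-1. Of the stretching of the two forming bonds in the imaginary mode, C7-C8 makes up 74%.

Take the carbon-carbon contact, where the optimised structure has a C7-C8 distance of 2.34 Å at the transition state. The forecast of 2.22 Å for C7-C8 is 0.12 Å shorter than the calculated value and counts as a hit. The same pair of atoms ends with a C7-C8 distance of 1.50 Å at the product end of the path.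

Turn to the sulfur contact, where the structure has an S5-C6 distance of 2.85 Å at the transition state. The forecast of 2.60 Å for S5-C6 is 0.25 Å shorter than the calculated value. This pair of atoms ends with an S5-C6 distance of 1.83 Å at the product end of the path.

Distances are one measure, and electrons give you another. One convention again: by bond order is meant the Wiberg bond order in the IAO basis, by charge the IAO charge, at B3LYP-D3(BJ)/def2-SVP.

Which pair of frontier orbitals lies closest? The gap from the HOMO of partner A to the LUMO of partner B at B3LYP-D3(BJ)/def2-SVP, 5.9 eV, is larger than the gap from the HOMO of partner B to the LUMO of partner A at B3LYP-D3(BJ)/def2-SVP, 4.9 eV. And where has the charge gone? Partner A has given up 0.03 e of charge at the transition state, and partner B has taken up 0.03 e of charge at the transition state.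

How far have the two new bonds come? The saddle point has a C7-C8 bond order of 0.21 at the transition state and an S5-C6 bond order of 0.18. In the framework of the two partners you find a C7-N1 bond order of 2.18 and a C8-C6 bond order of 1.66. Expressed as progress, C7-C8 has made 20% of its change in bond order, and S5-C6 has made 19% of its change in bond order.

Where on the path does that place the saddle point? The blind forecast that the transition state would be early holds: this is an early transition state.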